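At the reactant end of the path stand two molecules, and the reaction as drawn is `C/[N+:3]([CH2-:6])=[CH:7]/[C:2](C)=[O:4].CN(C)C(=O)[C:9]#[CH:8]>>CN(C)C(=O)[C:9]1=[CH:8][C@@H:7]([C:2](C)=[O:4])[N:3](C)[CH2:6]1`. As drawn, from left to right, this step is a 1,3-dipolar cycloaddition of an azomethine ylide to an alkyne.

In the ylide, N3 carries a formal positive charge and three carbon neighbours: a methyl group, the methylene end C6, which carries the formal negative charge, and C7, tied to N3 by a double bond. C7 holds one hydrogen and the acetyl group, whose carbonyl carbon is C2 and whose oxygen is O4. In the alkyne, C8 is the terminal carbon with its hydrogen, and C9 carries the dimethylamide group.

The drawing joins C7 to C8 and C6 to C9, so two bonds form, C7-C8 and C6-C9. The triple bond between C8 and C9 appears as a double bond on the product side, the double bond between N3 and C7 appears as a single bond, and both formal charges are gone. The product as drawn holds a five-membered ring. Going round it one meets N3, C6, C9, C8 and C7, with the methyl group still on N3, the acetyl group on C7 and the dimethylamide group on C9. C7 has become a stereocentre. What the drawing leaves open is how high the path climbs and where on it the transition state stands.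

Barriers are counted from the complex of the two partners; unless something else is named they are given in electronic energy, in the gas phase, at B3LYP-D3(BJ)/def2-SVP. By bond order is meant the Wiberg bond order in the IAO basis. The atoms to watch on the climb are C7 and C8, and C6 and C9: at 24% of the stretch of the path in which the bonds change the electronic energy at B3LYP-D3(BJ)/def2-SVP in the gas phase is 10.1 kcal/mol above the complex of the two partners, with C7-C8 at 2.49 Å (bond order 0.16), C6-C9 at 2.51 Å (0.14).

Where does the transition state lie? The transition state comes at 36% of the stretch of the path in which the bonds change.

How high does the path reach at that saddle point? The calculation finds a barrier in electronic energy above the complex of the two partners at B3LYP-D3(BJ)/def2-SVP in the gas phase that comes to 11.3 kcal/mol. Beside it stands a barrier in electronic energy above the complex of the two partners at ωB97M-V/def2-TZVP//B3LYP-D3(BJ)/def2-SVP in the gas phase that comes to 11.4 kcal/mol.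

How far have the two forming bonds come at the saddle point? The two forming bonds have made 25% of their change in bond order at the transition state, on average: by that measure (under 40% early, over 60% late) it is early; where it lies on the way, in per cent of the stretch, is another measure.

The path has a single stage. Then the eye returns to C6, C7, C8 and C9: at 97% of the stretch of the path in which the bonds change the electronic energy at B3LYP-D3(BJ)/def2-SVP in the gas phase is 39.3 kcal/mol below the complex of the two partners, with C7-C8 at 1.59 Å (bond order 0.94), C6-C9 at 1.54 Å (0.96). At 97% of that stretch the path is not yet at its end: the energy there lies 15.6 kcal/mol above the minimum at the product end of the path. Counted for the step, the calculation gives a -54.9 kcal/mol reaction energy in electronic energy between the minima at the two ends of the path at B3LYP-D3(BJ)/def2-SVP in the gas phase.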